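Start with the groups on the reacting atoms as drawn: `C/[N:1]=[C:2](\c1cccc(Cl)c1)[O:7][C:8](C)=O>>C[N:1]([C:2](c1cccc(Cl)c1)=[O:7])[C:8](C)=O`. As drawn, from left to right, this step is a Mumm rearrangement.

N1 carries a methyl group and, apart from that, only its double bond to C2. C2 carries O7 and the aryl ring, a benzene ring with a chlorine meta to the point of attachment. The double bond is drawn with the methyl group and the aryl ring on the same side, and O7 across from the methyl group. O7 is singly bonded to C8, the carbonyl carbon of an acetyl group; C8 also carries its methyl group and its own carbonyl oxygen, an atom with no label, as none of its bonds changes. The reactant is an isoimide, a neutral molecule with no formal charge on any atom and no ring beyond the benzene ring. Along the chain, C2 and O7 stand between N1 and C8. One molecule goes in and one comes out, with the same atoms, and no partner takes part. The acetyl group changes its anchor from oxygen to nitrogen: the new bond N1-C8 forms and O7-C8 breaks. C2-O7 rises to a double bond, and C2-N1 drops to a single bond. The product is an imide: N1 now bears three single bonds, to the methyl group, to C2 and to C8, and C2 is a carbonyl carbon holding O7 and the aryl ring.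

Geometries from B3LYP-D3(BJ)/def2-SVP; on them electronic energies in the gas phase, barriers from the reactant at its lowest located minimum. This step's barrier is 22.0 kcal/mol at M06-2X/def2-TZVP and 20.0 kcal/mol at ωB97M-V/def2-TZVP: it moves by -2.0 kcal/mol. Of its class 110 steps are computed alike: for them that move has a median of -2.6 kcal/mol, and eight of ten lie between -2.9 kcal/mol and -2.1 kcal/mol: this step lies over the upper end of that span. The barrier at M06-2X/def2-TZVP with the class's median added came within 0.5 kcal/mol of the barrier at ωB97M-V/def2-TZVP in eight of ten or more of these steps: allow for as much on a next step of the class. This step's own sum, 19.4 kcal/mol, misses its barrier at ωB97M-V/def2-TZVP by 0.6 kcal/mol: more than the allowance; without the median added the miss is 2.0 kcal/mol; this step is one of the 110 steps counted.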